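Look at the reaction on the board, and start with what hangs on each reacting atom: `C[C:7](C)=[N+:4]=[N-:6].C[C:2](C=O)=[CH2:5]>>C[C:7]1(C)[N:4]=[N:6][C@:2](C)(C=O)[CH2:5]1`. What does C7 carry? Two methyl groups, and besides those only its double bond to N4. Next along the chain comes N4, with a formal plus charge, then N6 at the end, with a formal minus charge. So the only substituents on this three-atom unit stand on C7. Now the other molecule, `[CH2:5]=[C:2](C)C=O`. Which groups does it bear at its double bond? C2 carries a methyl group and an aldehyde group, and C5 is a methylene end with two hydrogens. The aldehyde group is drawn the same on both sides of the arrow. The step drawn here, read from left to right, is a 1,3-dipolar cycloaddition of a diazo compound to an alkene.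

What happens to these atoms? Two new bonds form between the two molecules. C7-C5 forms, and it joins the carbon with the two methyl groups to the methylene end. N6-C2 forms, and it joins the end nitrogen to the carbon with the methyl and aldehyde groups. And the bonds already there? C7-N4 drops to a single bond. C5-C2 drops to a single bond. The two nitrogens are joined by a double bond on both sides of the arrow, and both formal charges are gone in the product. Does any bond break outright? None does: each atom stays bonded to the neighbours it came in with.

What do you get? The product, `C[C:7]1(C)[CH2:5][C@@:2](C)(C=O)[N:6]=[N:4]1`, holds a five-membered ring of three carbons and two nitrogens. Walk around it: C7, N4, N6, C2, C5 and back to C7. C7 keeps its two methyl groups. C2 keeps its methyl and aldehyde groups, and with N6 and C5 it now bears four different groups, so the product is drawn with one configuration at that carbon. How far have C7-C5 and N6-C2 come at the saddle point on the way to this ring?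

A bond's progress is the share made of its change in Wiberg bond order from end to end of the path; the energies, electronic, in the gas phase, at B3LYP-D3(BJ)/def2-SVP, count from the complex of the two partners. This step's barrier is 8.1 kcal/mol and its reaction energy -27.0 kcal/mol. The saddle point has C7-C5 at 2.18 Å (bond order 0.37) and N6-C2 at 2.50 Å (bond order 0.17). The 657 steps of its class, computed alike, have a median of 34% for how far the two forming bonds have come at the saddle point, and eight of ten lie between 27% and 39%; here it is 27% on the mean: this step lies at the lower edge of that span, within a point of its end. Cut in two at their median reaction energy, -23.3 kcal/mol, these steps part so: the more downhill half has its saddle points at a median of 32%, the other half at 37%: in this class the bonds have come less far at the saddle points of the more downhill steps; this step is of the more downhill half. Three classes computed alike, in the order of their median reaction energies, each with that median and with the median of how far the bonds have come at its saddle points: 410 steps of the kind a 1,3-dipolar cycloaddition of a nitrile sulfide to an alkene: -33.6 kcal/mol, 27%; this step's own class, 657 steps: -23.3 kcal/mol, 34%; 409 steps of the kind a retro-hetero-Diels-Alder loss of carbon dioxide from a 3,6-dihydro-2-pyranone to a diene: -0.4 kcal/mol, 53%. In this step's class the bonds have come within 7 points of the class's median in eight of ten or more of the steps: so much to allow for on a next step of the class; less far the more downhill that next step is. For steps of this kind the more reliable ωB97M-V/def2-TZVP puts the reaction energy about 8 kcal/mol lower than B3LYP-D3(BJ)/def2-SVP does, which would make it about -35 kcal/mol for this step. At ωB97M-V/def2-TZVP the median reaction energy for this step's class would be about -31 kcal/mol in place of -23.3 kcal/mol. At ωB97M-V/def2-TZVP the median reaction energy for the 1,3-dipolar cycloaddition of a nitrile sulfide to an alkene would be about -44 kcal/mol in place of -33.6 kcal/mol.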